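Start with what sits on the reacting atoms, since you can read all of it from the drawing. In the diazo compound `CC[C:3](C)=[N+:2]=[N-:6]`, C3 carries a methyl group, an ethyl group and no hydrogen. It is double-bonded to N2, which is double-bonded in turn to the terminal N6. N2 bears the formal plus charge and N6 the formal minus charge. And the other molecule? `NC(=O)[CH:5]=[CH2:9]` is acrylamide: C5 carries one hydrogen and the carbonyl carbon of a primary amide group, while C9, at the other end of the double bond, is a bare methylene end with two hydrogens. Put the two molecules side by side and you have the whole step: `CC[C:3](C)=[N+:2]=[N-:6].NC(=O)[CH:5]=[CH2:9]>>CC[C@@:3]1(C)[N:2]=[N:6][C@@H:5](C(N)=O)[CH2:9]1`. As drawn, from left to right, this step is a 1,3-dipolar cycloaddition of a diazo compound to an alkene.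

Now walk through the drawing atom by atom. Which new bonds appear? Two bonds form: C3-C9 joins the carbon bearing methyl and ethyl to the methylene end, and N6-C5 joins the terminal nitrogen to the carbon bearing the amide group. Notice the pairing. The carbon with two alkyl groups meets the alkene carbon with none, and the amide-bearing carbon meets a nitrogen.

What happens to the old bonds? None is lost outright. C3-N2 drops to a single bond, and C9-C5 drops to a single bond as well. N2-N6 is drawn as a double bond on both sides of the arrow. And the formal charges? In the product `CC[C@]1(C)C[C@H](C(N)=O)N=N1` every atom is drawn neutral.

Count the ring in that product: C3, N2, N6, C5 and C9, five atoms, three of them carbon and two nitrogen. Where have the groups ended up? The methyl and ethyl groups stay on C3, which now holds four different neighbours: methyl, ethyl, N2 and C9. The amide group stays on C5, whose neighbours are that group, one hydrogen, N6 and C9. C9 is now a ring methylene between C3 and C5, still with its two hydrogens. The product therefore has two stereocentres as drawn, C3 and C5.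

Counted from the complex of the two partners, the energies are electronic, at B3LYP-D3(BJ)/def2-SVP in the gas phase; how far a bond has come is measured by the share made of its change in Wiberg bond order from end to end of the path. The step has a barrier of 8.2 kcal/mol and a reaction energy of -31.9 kcal/mol. At the saddle point C3-C9 measures 2.19 Å (bond order 0.36) and N6-C5 measures 2.42 Å (bond order 0.22). There the two forming bonds have come 29% of their way on the mean; in its class, 657 steps computed alike, the median is 34% and eight of ten lie between 27% and 39%: this step lies inside that span. Cut in two at their median reaction energy, -23.3 kcal/mol, these steps part so: the more downhill half has its saddle points at a median of 32%, the other half at 37%: in this class the bonds have come less far at the saddle points of the more downhill steps; this step is of the more downhill half. Over 87 classes computed alike the classes' saddle points lie at a median of 27% in the most downhill third of the classes, by their median reaction energies (-107.9 kcal/mol to -31.5 kcal/mol), of 39% in the middle third and of 51% in the third at the uphill end (-9.5 kcal/mol to +39.7 kcal/mol); this step's class, at -23.3 kcal/mol, stands in the middle third; for related steps textbooks know this direction, the more downhill the earlier the saddle point, as the Hammond postulate. On a next step of this step's class allow for 7 points to either side of the class's median: eight of ten or more of its steps lie within that; less far the more downhill that next step is. For steps of this kind the more reliable ωB97M-V/def2-TZVP puts the reaction energy about 8 kcal/mol lower than B3LYP-D3(BJ)/def2-SVP does, which would make it about -40 kcal/mol for this step. At ωB97M-V/def2-TZVP the median reaction energy for this step's class would be about -31 kcal/mol in place of -23.3 kcal/mol.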